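The reactant end of the path, before any bond has started to change, is one neutral molecule: a five-membered ring of four carbon atoms and one sulfur atom. The whole step is drawn as `C[C@:6]1(c2cc(F)cc(F)c2)[CH:7]=[CH:3][CH2:4][S:1]1(=O)=O>>C/[C:6](c1cc(F)cc(F)c1)=[CH:7]\[CH:3]=[CH2:4].O=[S:1]=O`. As drawn, from left to right, this step is a cheletropic loss of sulfur dioxide from a 3-sulfolene to a diene.

Going round the ring of the reactant, S1 is bonded to C6 and to C4, C6 is bonded to C7, C7 is doubly bonded to C3, and C3 is bonded to C4, which closes the ring. S1 also carries two doubly bonded oxygen atoms, which makes the reactant a cyclic sulfone. The two carbon atoms on sulfur differ. C6 bears a methyl group and a phenyl ring with two fluorine atoms, each meta to the ring carbon attached to C6. With S1 and C7, that gives C6 four different neighbours, and it is drawn as a stereocentre of one defined configuration. C4 is a methylene carbon with two hydrogen atoms, and its other neighbours are S1 and C3. C7 and C3 each carry one hydrogen atom and no other substituent.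

Now the changes. Two bonds break, C6-S1 and C4-S1, and S1 leaves with its two oxygen atoms as sulfur dioxide, `O=S=O`. No bond forms between atoms that were apart: the chain of C6, C7, C3 and C4 stays connected, and its bonding is redistributed. C6-C7 rises to a double bond, C3-C4 rises to a double bond, and C7-C3 drops to a single bond. The product is the open-chain diene `[CH2:4]=[CH:3]/[CH:7]=[C:6](\C)c1cc(F)cc(F)c1`. In it C4 is a terminal methylene carbon, and C7 and C3 keep one hydrogen atom each. C6 now has three neighbours, namely C7, the methyl group and the difluorophenyl group, and the stereocentre is gone. The methyl group and the difluorophenyl group stay on C6 in the same step. One molecule enters the step and two leave it, the diene and sulfur dioxide.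

Counted from the minimum at the reactant end of the path, the energies are electronic, at B3LYP-D3(BJ)/def2-SVP in the gas phase; how far a bond has come is measured by the share made of its change in Wiberg bond order from end to end of the path. 18.0 kcal/mol up to the saddle point, -1.5 kcal/mol from end to end of the path. The saddle point in numbers: C6-S1 2.44 Å (bond order 0.26) and C4-S1 2.28 Å (bond order 0.36). At the saddle point the two breaking bonds have come 58% of their way on the mean; its class, 408 steps computed alike, has a median of 54%, with eight of ten from 50% to 58%: this step lies at the upper edge of that span, within a point of its end. Up to a reaction energy of +1.1 kcal/mol, their median, these steps make up the half with the lower reaction energies, with saddle points at a median of 54%; the other half at 55%: within a point of each other: in this class the two halves do not part; this step is of the half with the lower reaction energies. Three classes computed alike, in the order of their median reaction energies, each with that median and with the median of how far the bonds have come at its saddle points: 67 steps of the kind a diimide reduction of an alkyne: -89.5 kcal/mol, 15%; 94 steps of the kind a six-electron ring closure of a dienylketene to a cyclohexa-2,4-dienone: -28.2 kcal/mol, 28%; this step's own class, 408 steps: +1.1 kcal/mol, 54%. In this step's class the bonds have come within 4 points of the class's median in eight of ten or more of the steps: so much to allow for on a next step of the class. On the same geometries the more reliable ωB97M-V/def2-TZVP gives this step a barrier of 32.5 kcal/mol and a reaction energy of +11.2 kcal/mol. In electronic energy the step is therefore uphill, not downhill. At ωB97M-V/def2-TZVP the median reaction energy for this step's class would be about +14 kcal/mol in place of +1.1 kcal/mol.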